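Which of two transition states, boat or chair, carries the rearrangement of `[CH2:8]=[CH:4][CH2:9][O:7][C:2](=[CH2:1])c1c(F)c(F)c(F)c(F)c1F` over the lower barrier, and how do the two transition states differ?

The drawn ether has a pentafluorophenyl group on C2. C2 also bears O7 and carries a double bond to the methylene end C1. O7 is bonded to C9, C9 is bonded to C4, and C4 carries a double bond to the methylene end C8. C1, C4, C8 and C9 carry hydrogen and no other group.

The reaction as drawn is `Fc1c(F)c(F)c([C:2]([O:7][CH2:9][CH:4]=[CH2:8])=[CH2:1])c(F)c1F>>Fc1c(F)c(F)c([C:2](=[O:7])[CH2:1][CH2:8][CH:4]=[CH2:9])c(F)c1F`. C1-C8 forms and O7-C9 breaks. C2-O7 rises to a double bond, and so does C9-C4. C1-C2 drops to a single bond, and so does C4-C8. The product is the ketone `[CH2:9]=[CH:4][CH2:8][CH2:1][C:2](=[O:7])c1c(F)c(F)c(F)c(F)c1F`. Both paths make and break the same bonds, and the fork lies in the shape of the transition state. At the boat saddle point the six atoms C1, C2, O7, C9, C4 and C8 lie roughly as in the boat form of cyclohexane, and at the chair saddle point they lie roughly as in the chair form.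

The forecaster reasoned that the chair would keep the forming and breaking bonds staggered. It reasoned that the boat would bring the two partial pi systems into an eclipsed arrangement. The forecaster thought that the aryl group on C2 would point toward the opposing allyl fragment in the boat and would sit in a roomy position in the chair. The forecaster expected that the chair path would have the lower barrier. It guessed the size of the gap as well.

Here the level is ωB97M-V/def2-TZVP//B3LYP-D3(BJ)/def2-SVP in the gas phase, energies are told in electronic energy and a barrier is measured from the reactant at its lowest located minimum, save where something else is named. The blind forecast that the chair path would have the lower barrier holds: the barrier in electronic energy above the reactant at its lowest located minimum at ωB97M-V/def2-TZVP//B3LYP-D3(BJ)/def2-SVP in the gas phase on the chair path, 31.3 kcal/mol, is lower than that on the boat path, 33.9 kcal/mol. On the size of the gap, the blind forecast of 5.0 kcal/mol for the gap by which the chair path would lie below the other, both barriers taken in electronic energy above the reactant at its lowest located minimum at ωB97M-V/def2-TZVP//B3LYP-D3(BJ)/def2-SVP in the gas phase, came out 2.4 kcal/mol too large.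

In the calculation, the chair path is favoured over the boat path, of the paths computed. In figures, the barrier in electronic energy above the reactant at its lowest located minimum at ωB97M-V/def2-TZVP//B3LYP-D3(BJ)/def2-SVP in the gas phase of the chair path lies 2.6 kcal/mol below that of the boat path.

The second part of the question concerns the transition states themselves. By bond order is meant the Wiberg bond order in the IAO basis, by charge the IAO charge, at B3LYP-D3(BJ)/def2-SVP. As for the place on the path, the transition state is central in both paths. Turning to the breaking bond, the share of its change in bond order that O7-C9 has made at the boat transition state, 57%, is larger than that at the chair transition state, 50%. The forming bond can then be set beside it on each path. At the boat transition state, C1-C8 is less advanced than O7-C9, and at the chair transition state, C1-C8 is less advanced than O7-C9. Several further quantities at the saddle points can be compared as well: the two paths are about the same in the share of its change in bond order that C1-C8 has made, the charge on C1, the charge on O7, the charge on C9 and the charge on C8, all at the transition state.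

For the product side, the reaction energy in electronic energy between the reactant and the product, each at its lowest located minimum at ωB97M-V/def2-TZVP//B3LYP-D3(BJ)/def2-SVP in the gas phase on the boat path, -19.8 kcal/mol, and that on the chair path, -19.4 kcal/mol, are about the same. One further pair of barriers remains: the barrier in electronic energy above the reactant at its lowest located minimum at B3LYP-D3(BJ)/def2-SVP in the gas phase on the boat path, 27.4 kcal/mol, is higher than that on the chair path, 25.0 kcal/mol.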